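Student: How high is the barrier when the charged nitrogen chain adds across the double bond of the ring partner, and how far does that height differ from one setting to another?

Tutor: Take the groups on the reacting atoms in `C/[N:5]=[N+:1](\C)[N-:9]C(=O)C(F)(F)F.C1C[CH:6]=[CH:2]O1>>C[N:5]1[N:1](C)[N:9](C(=O)C(F)(F)F)[C@H:6]2CCO[C@@H:2]12` one at a time. The open-chain partner has three nitrogens in a row. N5, at one end, carries a methyl group and is double-bonded to the central N1. N1 carries the second methyl group and the formal positive charge. N9, at the other end, carries the formal negative charge and is bonded to the carbonyl carbon of the trifluoroacetyl group. The two ends of the chain are therefore different: N5 bears an alkyl group and N9 an acyl group.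

Now the ring partner. Five atoms close its ring: one oxygen, two methylene carbons and the two carbons of the double bond. C2 is bonded directly to the ring oxygen, and C6 is bonded to a methylene carbon. Each of them carries one hydrogen. This double bond also has two different ends.

Read the product with those ends in mind. N5 is bonded to C2, so one carbon now bears both the ring oxygen and a nitrogen. N9, with its acyl group, is bonded to C6. The product has a new five-membered ring of N5, N1, N9, C6 and C2, fused to the original ring along C2-C6. Both methyl groups and the trifluoroacetyl group stay on the nitrogens that carried them, and the product as drawn has no formal charges. Two bonds form in this one step, N5-C2 and N9-C6.

No structure was relaxed in a solvent: each number there rests on single points at the gas-phase geometries and is set against the gas phase; energies are electronic, at B3LYP-D3(BJ)/def2-SVP, the barrier counted from the complex of the two partners; 0.5 kcal/mol or less counts as about the same. For this step the calculation gives a barrier of 15.7 kcal/mol in the gas phase. The saddle point of this step has the exo shape. In acetonitrile the conductor-like model raises the barrier by 1.4 kcal/mol and SMD raises it by 1.6 kcal/mol. In toluene the conductor-like model raises the barrier by 0.8 kcal/mol and SMD raises it by 0.4 kcal/mol: the second counts as about the same as in the gas phase. C2 keeps its ring oxygen throughout the step, and C6 keeps its methylene neighbour. In the conductor-like model the barrier comes out 0.6 kcal/mol higher in acetonitrile than in toluene. Charges are IAO charges. The labelled atoms are N5, N1 and N9 of the nitrogen chain and C2 and C6 of the ring double bond: N5-C2 forms, N9-C6 forms, N5-N1 drops to a single bond, and C2-C6 drops to a single bond. Signs aside, the labelled atoms bear 0.24 e less charge at the transition state than at the reactant end of the path. In every 100 steps computed alike whose labelled atoms bear over 0.10 e less charge, signs aside, at the transition state, acetonitrile in the conductor-like model lowers the barrier in 31, raises it in 34 and leaves it about the same in 35: this step belongs to the 34 with the higher barrier; in SMD acetonitrile raises this step's barrier.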